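`C[C@@:4]12[N:5]=[N:10][C@@H:8](C(C3CC3)=[CH:9]1)[N:2]=[N:6]2`

Do C4-N6 and N2-C8 both have to break in `C[C@@:4]12[N:5]=[N:10][C@@H:8](C(C3CC3)=[CH:9]1)[N:2]=[N:6]2>>C[c:4]1[n:5][n:10][cH:8]c(C2CC2)[cH:9]1.[N:2]#[N:6]`, and does any bond have to be made?

As drawn, from left to right, this step is a retro-Diels-Alder loss of dinitrogen from the bicyclic adduct of an azine and an alkyne.

Both of those bonds break, and each bond on the product side joins atoms that are already bonded in the reactant. The reactant is a bicyclic molecule with C4 and C8 as its bridgehead atoms. Three bridges of two atoms each join them: N6 and N2, linked by a double bond; N5 and N10, also linked by a double bond; and C9 with its neighbouring carbon, linked by a carbon-carbon double bond. C4 carries a methyl group and C8 a hydrogen atom. C9 carries a hydrogen atom, and the carbon between C9 and C8 carries a cyclopropyl group. Two molecules stand on the product side. One is dinitrogen, in which N6 and N2 share a triple bond. The other is a pyridazine, a six-membered ring with two adjacent nitrogen atoms. In this ring C4-N5, C4-C9 and C8-N10, single bonds in the reactant, gain double-bond character, while N10-N5, double in the reactant, is a ring bond.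

The comparison is of electronic energies in the gas phase; the geometries come from B3LYP-D3(BJ)/def2-SVP and stay the same at both levels; a reaction energy is the difference between the separate, relaxed molecules of the two sides. For this step the calculation gives a reaction energy of -63.4 kcal/mol at M06-2X/def2-TZVP and of -61.4 kcal/mol at ωB97M-V/def2-TZVP; that is a shift of +2.0 kcal/mol. Over 54 counted steps of this class, the same change of level shifts the reaction energy by +2.0 kcal/mol in the median, by +1.7 kcal/mol to +2.2 kcal/mol in eight of ten; this step is among those counted and lies inside that span. On a further step of the class, add 2.0 kcal/mol to the value at M06-2X/def2-TZVP, and the result estimates that step's reaction energy at ωB97M-V/def2-TZVP, give or take 0.3 kcal/mol, as far as that span reaches from the median; what the margin covers is the shift's spread among the counted steps, not the error of either level. On this step -63.4 kcal/mol plus 2.0 kcal/mol gives -61.4 kcal/mol, which is the value computed at ωB97M-V/def2-TZVP to the tenth; without the median shift the two values lie 2.0 kcal/mol apart.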